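Question: for the ring contraction `O=[C:5]1[C:9](=O)C[CH:1]=[CH:8]1>>O=[C:5]=[CH:8][C@H:1]1C[C:9]1=O`, how high is the barrier at each level applied to the same set of structures, and how does each level differ from the one that gave the geometries?

The answer starts with the bonds. C9-C1 forms. C9-C5 breaks. In the drawn structures C8-C5 rises to a double bond, and C1-C8 drops to a single bond. The reactant `O=[C:5]1[CH:8]=[CH:1]C[C:9]1=O` is a five-membered ring with two neighbouring carbonyl carbons, C5 and C9, a methylene group next to C9, and the alkene carbons C1 and C8. In effect C9 lets go of C5 and attaches itself to C1. C1, C9 and the methylene carbon then make up a three-membered ring that keeps the carbonyl group of C9. C5 is left outside that ring, doubly bonded both to its oxygen and to C8, so the product `O=[C:5]=[CH:8][C@H:1]1C[C:9]1=O` carries a ketene side chain on C1. At the saddle point the reacting atoms C1, C8, C5 and C9 form a ring of four atoms.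

The saddle point and the minima on both sides were optimised at B3LYP-D3(BJ)/def2-SVP in the gas phase; every other level is a single point on those structures. Two things are open. What barrier does each level give for this step? By how much does each differ from the geometry's own level?

A convention comes before the energies: unless something else is named, an energy here is an electronic energy at B3LYP-D3(BJ)/def2-SVP in the gas phase, and a barrier is counted from the minimum at the reactant end of the path.

For the barriers, keeping the structures of the saddle point and of the minima on both sides as B3LYP-D3(BJ)/def2-SVP gave them, the barrier in electronic energy above the minimum at the reactant end of the path in the gas phase is 81.5 kcal/mol at B3LYP-D3(BJ)/def2-SVP, 81.1 kcal/mol at B3LYP/def2-SVP, 83.1 kcal/mol at M06-2X/def2-TZVP and 84.3 kcal/mol at ωB97M-V/def2-TZVP.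

The reaction energies come next, in the same order of levels. The geometry's own level yields a 40.3 kcal/mol reaction energy in electronic energy between the minima at the two ends of the path at B3LYP-D3(BJ)/def2-SVP in the gas phase. With the dispersion term left out, the result is a 39.3 kcal/mol reaction energy in electronic energy between the minima at the two ends of the path at B3LYP/def2-SVP//B3LYP-D3(BJ)/def2-SVP in the gas phase. The next level returns a 36.8 kcal/mol reaction energy in electronic energy between the minima at the two ends of the path at M06-2X/def2-TZVP//B3LYP-D3(BJ)/def2-SVP in the gas phase. The fourth level has a 39.5 kcal/mol reaction energy in electronic energy between the minima at the two ends of the path at ωB97M-V/def2-TZVP//B3LYP-D3(BJ)/def2-SVP in the gas phase.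

Now the shifts of the barrier against the geometry's own level. As for the dispersion term, at B3LYP-D3(BJ)/def2-SVP, in electronic energy, the D3(BJ) dispersion term moves the barrier, counted from the minimum at the reactant end of the path, by 0.3 kcal/mol, which counts as about the same. For the next level, going from B3LYP-D3(BJ)/def2-SVP to M06-2X/def2-TZVP//B3LYP-D3(BJ)/def2-SVP, in electronic energy in the gas phase, raises the barrier, counted from the minimum at the reactant end of the path, by 1.6 kcal/mol. Finally, going from B3LYP-D3(BJ)/def2-SVP to ωB97M-V/def2-TZVP//B3LYP-D3(BJ)/def2-SVP, in electronic energy in the gas phase, raises the barrier, counted from the minimum at the reactant end of the path, by 2.9 kcal/mol.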